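`Cc1[n:9][cH:1][nH:2][cH:6]1`

Two bonds carry this step: C6-H6 breaks and N2-H6 forms. The reactant is `Cc1c[nH]cn1`, written with labels as `Cc1[n:9][cH:1][nH:2][cH:6]1`, a five-membered ring with a methyl group on one carbon. The product is `CC1=[C-:6][NH2+:2][CH:1]=[N:9]1`.

What does the hydrogen have to do? H6 sits on the ring carbon C6 in the reactant, and C6 is bonded directly to N2. N2 already bears one hydrogen of its own. In the product the former H6 is on N2, which now holds two hydrogens and a formal positive charge, while C6 has no hydrogen and a formal negative charge. The hydrogen moves from one ring atom to its direct neighbour.

What ring do the reacting atoms form on the way? C6, N2 and H6 are the only atoms involved in the shift, so they make a ring of three atoms at the transition state.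

Three questions stay open. How high is the barrier? Where on the path does the transition state lie? How do the two bonds to H6 stand relative to each other there?

Two conventions are needed to follow the path. For everything below, by bond order is meant the Wiberg bond order in the IAO basis. In addition, energies are given in electronic energy at B3LYP-D3(BJ)/def2-SVP in the gas phase, unless something else is named, and a barrier is counted from the minimum at the reactant end of the path.

Where is H6 on the way up, and what does the molecule cost there? The things to look at are the two distances from H6 to its ring neighbours. The calculation finds that 28% into the stretch of the path in which the bonds change, the electronic energy at B3LYP-D3(BJ)/def2-SVP in the gas phase stands at 81.5 kcal/mol above the minimum at the reactant end of the path; N2-H6 is 1.41 Å long (bond order 0.18), C6-H6 is 1.22 Å long (0.72).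

Does the path have a resting place between the two ends? According to the calculation, the path runs in one stage.

Where is the top? The calculation places it so that the transition state lies at 59% of the stretch of the path in which the bonds change. On the same question, judged by how far the bond changes have come, the transition state is late.

How do the two bonds to H6 compare at that top? The calculation finds that at the transition state, C6-H6 and N2-H6 are about equally far along.

How high is the top? Along the path itself the calculation gives a barrier of 95.9 kcal/mol in electronic energy above the minimum at the reactant end of the path at B3LYP-D3(BJ)/def2-SVP in the gas phase. With the energy taken anew on the same geometries, it gives a barrier of 92.5 kcal/mol in electronic energy above the minimum at the reactant end of the path at ωB97M-V/def2-TZVP//B3LYP-D3(BJ)/def2-SVP in the gas phase.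

What does the molecule look like beyond the top, on the product side? Again the two distances from H6 are the things to watch, and beside them the energy. In the calculation, 72% into the stretch of the path in which the bonds change, the electronic energy at B3LYP-D3(BJ)/def2-SVP in the gas phase stands at 94.7 kcal/mol above the minimum at the reactant end of the path; N2-H6 is 1.08 Å long (bond order 0.68), C6-H6 is 1.56 Å long (0.18).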